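`C[C:9]1=[N+:8]([O-:4])CCC1.C/[CH:5]=[CH:3]/CO>>C[C@:9]12CCC[N:8]1[O:4][C@@H:5](C)[C@@H:3]2CO`

`C[C:9]1=[N+:8]([O-:4])CCC1.CO/[CH:3]=[CH:5]/C>>CO[C@@H:3]1[C@@:9]2(C)CCC[N:8]2[O:4][C@H:5]1C`

The two reactions drawn here belong to one class: read from left to right, each is a 1,3-dipolar cycloaddition of a nitrone to an alkene.

The nitrone is common to the hydroxymethyl member and the methoxy member: a five-membered ring of C9, N8 and three methylene carbons, with a methyl group on C9, a double bond between C9 and N8, a positive formal charge on N8, and O4 attached to N8 with a negative formal charge. The alkene in each member carries a methyl group on C5 and one hydrogen on each of C3 and C5, with its two substituents trans across the C3-C5 double bond. In both members two bonds form: C9-C3 and O4-C5. C9-N8 drops to a single bond, C3-C5 drops to a single bond, and no bond breaks as drawn. The one group that is changed stands on C3, an atom that gains a bond: the hydroxymethyl member has a hydroxymethyl group there, attached through its carbon, and the methoxy member has a methoxy group, attached through its oxygen. Each product is a neutral bicycle. A new five-membered ring runs through O4, C5, C3, C9 and N8, and it shares the C9-N8 bond with the original ring. C9 and C5 each keep their methyl group, and C3 keeps the group of its member.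

Each structure is the one optimised in the gas phase, with the solvent model added by a single-point calculation; the numbers compared are electronic energies at B3LYP-D3(BJ)/def2-SVP; a barrier means, for both members, the height above the separated molecules; a gap is called only where it is larger than 1.0 kcal/mol. The members are compared by their endo transition states, and the exo ones are left out. Endo and exo go by the alkene's methyl group here, and not by the group that is varied. In the gas phase the calculation gives 12.7 kcal/mol for the hydroxymethyl member and 18.5 kcal/mol for the methoxy member; between the two lies a gap of 5.8 kcal/mol, the hydroxymethyl member being the lower. In a conductor-like polarizable continuum model of toluene, the hydroxymethyl member has a barrier of 14.5 kcal/mol and the methoxy member one of 20.6 kcal/mol, a gap of 6.1 kcal/mol with the hydroxymethyl member as the lower. With the change of medium the hydroxymethyl member's barrier moves by +1.8 kcal/mol and the methoxy member's by +2.1 kcal/mol; taken as the methoxy member's barrier less the hydroxymethyl member's, the gap is +5.8 kcal/mol in the gas phase and +6.1 kcal/mol in the conductor-like model of toluene, a move of 0.3 kcal/mol. Across 348 counted pairs of 443 reactions in this class, by size, the median move is 1.7 kcal/mol for a barrier and 0.3 kcal/mol for a gap, and eight gaps of ten move by 0.5 kcal/mol or less; of the 252 pairs with a called gap in the gas phase the order is the same in the conductor-like model of toluene for 236, the other way round for none and too close to call for 16; this pair is among those counted. If a further pair of this class is in question, the gap in the gas phase stands for the gap in the conductor-like model of toluene, give or take 0.5 kcal/mol in eight cases of ten; a single barrier is another matter: its median move, 1.7 kcal/mol, is at least twice the gap's, 0.3 kcal/mol; how true the continuum model is lies outside these numbers. For this pair the gap's move is 0.3 kcal/mol: within the 0.5 kcal/mol that covers eight cases of ten; the pair's order holds: the hydroxymethyl member has the lower barrier in the gas phase and in the conductor-like model of toluene.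

How often such an estimate holds was counted on some computed cases of the class; for further cases it may hold less often.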